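The bonds to be made and broken in `Cc1ccc(/[N:9]=[CH:6]/[C:3](C)=[N+:2]=[N-:4])cc1>>Cc1ccc(-[n:9]2[cH:6][c:3](C)[n:2][n:4]2)cc1` can be read from the labels. N9-N4 forms and closes the ring, and no bond in the drawing breaks outright. C6-C3 gains double-bond character, and N9-C6 and C3-N2 each drop to a single bond. Five atoms, N9, C6, C3, N2 and N4, make up the ring of the drawn product. The methyl group remains on C3, the aryl group remains on N9, and the formal charges that the open chain carries on N2 and N4 are absent from the product. As drawn, from left to right, this step is a ring closure of an alpha-diazoimine to a 1,2,3-triazole.

A barrier for this closure is always a barrier at some level of theory, and this case allows a narrow look at how its value differs from level to level. The saddle point and the minima on both sides were optimised at B3LYP-D3(BJ)/def2-SVP in gas phase, and every other level named below is a single point on those geometries. Several questions are open. How high is the barrier at the level of the geometries? What do the single points give for this same saddle point? What reaction energy belongs to each level? By how much does each single point differ from the geometry's own level?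

What follows is electronic energy at B3LYP-D3(BJ)/def2-SVP in the gas phase wherever nothing else is named, with each barrier counted from the minimum at the reactant end of the path. For the ring closure, the calculation gives a 6.6 kcal/mol barrier in electronic energy above the minimum at the reactant end of the path at B3LYP-D3(BJ)/def2-SVP in the gas phase. The first single point returns a 7.2 kcal/mol barrier in electronic energy above the minimum at the reactant end of the path at B3LYP/def2-SVP//B3LYP-D3(BJ)/def2-SVP in the gas phase. The second yields a 7.9 kcal/mol barrier in electronic energy above the minimum at the reactant end of the path at B3LYP-D3(BJ)/def2-TZVP//B3LYP-D3(BJ)/def2-SVP in the gas phase. The third arrives at a 6.8 kcal/mol barrier in electronic energy above the minimum at the reactant end of the path at PBE0-D3(BJ)/def2-SVP//B3LYP-D3(BJ)/def2-SVP in the gas phase.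

Now the two ends of the path, the open chain and the triazole. The optimised minima give a reaction energy of -21.5 kcal/mol in electronic energy between the minima at the two ends of the path at B3LYP-D3(BJ)/def2-SVP in the gas phase. The first single point returns a reaction energy of -20.6 kcal/mol in electronic energy between the minima at the two ends of the path at B3LYP/def2-SVP//B3LYP-D3(BJ)/def2-SVP in the gas phase. The second yields a reaction energy of -19.3 kcal/mol in electronic energy between the minima at the two ends of the path at B3LYP-D3(BJ)/def2-TZVP//B3LYP-D3(BJ)/def2-SVP in the gas phase. The third arrives at a reaction energy of -27.3 kcal/mol in electronic energy between the minima at the two ends of the path at PBE0-D3(BJ)/def2-SVP//B3LYP-D3(BJ)/def2-SVP in the gas phase.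

What remains is the gap between each single point and the geometry's own level, taken in the same order and for the barrier alone. For the first single point, going from B3LYP-D3(BJ)/def2-SVP to B3LYP/def2-SVP//B3LYP-D3(BJ)/def2-SVP, in electronic energy in the gas phase, moves the barrier, counted from the minimum at the reactant end of the path, by 0.6 kcal/mol, which counts as about the same. For the second, going from B3LYP-D3(BJ)/def2-SVP to B3LYP-D3(BJ)/def2-TZVP//B3LYP-D3(BJ)/def2-SVP, in electronic energy in the gas phase, raises the barrier, counted from the minimum at the reactant end of the path, by 1.3 kcal/mol. For the third, going from B3LYP-D3(BJ)/def2-SVP to PBE0-D3(BJ)/def2-SVP//B3LYP-D3(BJ)/def2-SVP, in electronic energy in the gas phase, moves the barrier, counted from the minimum at the reactant end of the path, by 0.2 kcal/mol, which counts as about the same.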